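`[cH:7]1[cH:10][cH:4][n:2][n:3][cH:11]1.C/[CH:5]=[CH:9]/C(F)(F)F>>C[C@H:5]1[C@@H:4]2[CH:10]=[CH:7][C@@H:11]([N:3]=[N:2]2)[C@@H:9]1C(F)(F)F`

`[cH:7]1[cH:10][cH:4][n:2][n:3][cH:11]1.C/[CH:5]=[CH:9]/C>>C[C@H:5]1[C@@H:4]2[CH:10]=[CH:7][C@@H:11]([N:3]=[N:2]2)[C@@H:9]1C`

The two reactions shown share their class: either one, taken from left to right as drawn, is a Diels-Alder reaction of an azine with an alkene or allene.

The trifluoromethyl member and the methyl member share the same six-membered ring on the left-hand side: N2 and N3 are neighbours, C4 is bonded to N2, C11 to N3, and C10 and C7 close the ring between C4 and C11. Beside this ring on each left-hand side stands an alkene, C5-C9, with a methyl group on C5. Each right-hand side holds one bicyclic molecule, in which C4 and C11 are the bridgeheads, linked by three bridges: N2-N3, C7-C10 and C5-C9. Two bonds form, C4-C5 and C11-C9. C5-C9 is a double bond on the left and a single bond on the right. In the product, N2-N3 and C7-C10 are drawn as double bonds, and C4-N2, N3-C11, C10-C4 and C7-C11 as single bonds. The one group that differs stands on C9: a trifluoromethyl group in the trifluoromethyl member, a methyl group in the methyl member. On both sides it sits directly on an atom whose bonds change: on an alkene carbon on the left, and on the right on a ring carbon bonded to C5 and C11.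

Only the kind of energy changes; level and medium stay B3LYP-D3(BJ)/def2-SVP and the gas phase; reaction energies are ranked with their signs, the more negative being the lower, and not ranked at 1.0 kcal/mol or less apart; right-hand side less left-hand side, taken between the separate, relaxed molecules of the two sides: that is either member's reaction energy; the same structures, optimised at B3LYP-D3(BJ)/def2-SVP, are used for both kinds of energy, and the harmonic frequencies come from that level; in the free energies the temperature is 298.15 K and each molecule is an ideal gas at 1 atm; two molecules end as one in both reactions: translation and rotation are given up for vibration, a loss of entropy that the free energy counts and the electronic energy does not.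

The reaction energies in electronic energy are -9.8 kcal/mol (the trifluoromethyl member) and -7.6 kcal/mol (the methyl member), so that the trifluoromethyl member lies 2.2 kcal/mol lower.

In free energy, 8.2 kcal/mol is computed as the reaction energy of the trifluoromethyl member, 9.9 kcal/mol as that of the methyl member, so that the trifluoromethyl member lies 1.7 kcal/mol lower.

The methyl member's reaction energy less the trifluoromethyl member's equals the energy of an exchange on paper, in which the methyl member's reaction runs forwards and the trifluoromethyl member's backwards.

Between electronic energy and free energy the shifts in reaction energy are +18.0 kcal/mol for the trifluoromethyl member, +17.5 kcal/mol for the methyl member; the difference was +2.2 kcal/mol and becomes +1.7 kcal/mol: a change of 0.5 kcal/mol.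

For 319 counted pairs from 277 reactions of the class, one reaction energy shifts by 18.9 kcal/mol and a pair's difference by 0.6 kcal/mol (median sizes); in eight pairs out of ten the difference changes by 1.1 kcal/mol at most; a lower member is named in electronic energy in 233 pairs; in free energy that member stays lower in 213, gives way in none, and the call is too close in 20; this pair was itself counted for the class.

If a further pair from the class is to be judged, carry the difference in electronic energy over unchanged; eight times out of ten the difference in free energy lies within 1.1 kcal/mol of that; in 213 of the 233 ranked pairs the lower member stays the same; for a single reaction energy the median shift is 18.9 kcal/mol: at least twice a difference's 0.6 kcal/mol; the accuracy of the harmonic treatment is not what these counts test.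

Carried over unchanged, this pair's difference would be off by 0.5 kcal/mol, within the 1.1 kcal/mol allowed; and the trifluoromethyl member keeps the lower reaction energy from electronic energy to free energy.

How often such an estimate holds was counted on some computed cases of the class; for further cases it may hold less often.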